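The question is which bonds change between which atoms in the step `C[C:5](=[O:7])[SiH2:6]c1ccc(Br)cc1>>C[C:5][O:7][SiH2:6]c1ccc(Br)cc1`, and how its barrier stands among the steps of its class. In the reactant `C[C:5](=[O:7])[SiH2:6]c1ccc(Br)cc1`, C5 carries a methyl group, a double bond to O7 and a single bond to Si6. Si6 carries two hydrogens and an aryl ring. That ring has six carbons, with bromine on the carbon para to the one bonded to silicon. O7 is bonded to C5 and to nothing else, so the drawn chain runs O7, C5, Si6, with no bond between its two ends. As drawn, from left to right, this step is a 1,2-shift of silicon from carbon to oxygen in an acylsilane.

Three bonds between these three labelled atoms change. Si6-O7 forms, joining the two ends of that chain. Si6-C5 breaks, and silicon is lost from the carbon that bore it. C5-O7 drops to a single bond. The methyl group stays on C5 as drawn, and the two hydrogens and the aryl ring stay on Si6. Silicon has four single bonds on each side of the arrow, with oxygen in the place of carbon as its fourth partner. Both molecules are neutral and are drawn with no formal charge. The product `C[C:5][O:7][SiH2:6]c1ccc(Br)cc1` has the new Si6-O7 bond, so O7 now links C5 and Si6. C5 now bears the methyl group and O7 by two single bonds, which makes it a carbene carbon as drawn.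

The geometries come from B3LYP-D3(BJ)/def2-SVP; the barriers, electronic energies in the gas phase, count from the reactant at its lowest located minimum. -0.2 kcal/mol: by so much this step's barrier moves from M06-2X/def2-TZVP, 27.3 kcal/mol, to ωB97M-V/def2-TZVP, 27.1 kcal/mol. The class's own record, 41 steps computed alike: a median move of -0.2 kcal/mol, eight of ten from -0.5 kcal/mol to 0.0 kcal/mol: this step lies inside that span. The class's median move, -0.2 kcal/mol, is small: what counts on a next step of this class computed alike is the allowance: the barrier at M06-2X/def2-TZVP with the median added came within 0.3 kcal/mol of the barrier at ωB97M-V/def2-TZVP in eight of ten or more of these steps. For this step the sum is 27.1 kcal/mol and the barrier at ωB97M-V/def2-TZVP 27.1 kcal/mol: 0.0 kcal/mol apart, within the allowance; with nothing added the two barriers lie 0.2 kcal/mol apart; this step is one of the 41 steps counted.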